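Take one carbon out from between the oxygen and the triple bond: what happens to the barrier of this ring closure?

The methoxymethyl member runs as `CC(=O)[CH:7]=[N+:2]=[N-:4].COC[C:3]#[CH:6]>>COC[C:3]1=[CH:6][C@H:7](C(C)=O)[N:2]=[N:4]1`. The diazo ketone `CC(=O)[CH:7]=[N+:2]=[N-:4]` adds across the triple bond of `[CH:6]#[C:3]COC`: C7-C6 forms, N4-C3 forms, C7-N2 drops to a single bond, C3-C6 drops to a double bond, and the product `COC[C:3]1=[CH:6][C@H:7](C(C)=O)[N:2]=[N:4]1` holds a ring of five atoms. The methoxy member keeps the diazo ketone, takes `[CH:6]#[C:3]OC` as its partner and ends as `CO[C:3]1=[CH:6][C@@H:7](C(C)=O)[N:2]=[N:4]1`. The varied group stands on C3, an atom that gains a bond. In the methoxymethyl member a carbon sits between C3 and the oxygen; in the methoxy member the oxygen is bonded to C3 itself.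

Three things are open. How high is each barrier? What charge sits on each of the two alkyne carbons at the transition state? How evenly do the two new bonds come in?

What follows is electronic energy at ωB97M-V/def2-TZVP on geometries from B3LYP-D3(BJ)/def2-SVP in the gas phase, with each barrier counted from the separated molecules, wherever nothing else is named. For this pair, from the methoxymethyl member to the methoxy member the barrier in electronic energy above the separated molecules at ωB97M-V/def2-TZVP//B3LYP-D3(BJ)/def2-SVP in the gas phase goes up by 1.2 kcal/mol, from 16.6 kcal/mol to 17.8 kcal/mol.

Now the transition states. Charges are IAO charges and bond orders are Wiberg bond orders in the IAO basis, at B3LYP-D3(BJ)/def2-SVP. Begin at C3, the atom that carries the varied group and stands at one end of N4-C3. At that atom, the charge on C3 at the transition state of the methoxy member, 0.12 e, is more positive than that at the transition state of the methoxymethyl member, -0.08 e. The next atom to ask about is C6, the other alkyne carbon and one end of C7-C6. There, the charge on C6 at the transition state of the methoxymethyl member, -0.24 e, is more positive than that at the transition state of the methoxy member, -0.34 e. How evenly do the two new bonds change? On that count, the synchronicity at the transition state of the methoxy member, 0.93, is larger than that at the transition state of the methoxymethyl member, 0.86. Two further readings sit beside these: the transition state is early in both members, and the two members are about the same in the mean share of their change in bond order that the two forming bonds have made, the charge on C7 and the charge on N4, all at the transition state.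

At the end of the step the ring is in place, and the reaction energy in electronic energy between the separate, relaxed molecules of the two sides at ωB97M-V/def2-TZVP//B3LYP-D3(BJ)/def2-SVP in the gas phase for the methoxy member, -59.6 kcal/mol, is lower than that for the methoxymethyl member, -50.2 kcal/mol. The pair also has a second set of barriers: the barrier in electronic energy above the separated molecules at B3LYP-D3(BJ)/def2-SVP in the gas phase for the methoxymethyl member, 13.0 kcal/mol, is lower than that for the methoxy member, 14.7 kcal/mol.

Does the charge on C6 go along with the barrier in this pair?

In this pair the lower barrier in electronic energy above the separated molecules at ωB97M-V/def2-TZVP//B3LYP-D3(BJ)/def2-SVP in the gas phase goes with the less negative charge on C6 at the transition state.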